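`FC(F)(F)[C:1]1=[C:6](C(F)(F)F)[C@@H:7]2O[C@H:4]1[CH:5]=[CH:9]2>>FC(F)(F)[C:1]#[C:6]C(F)(F)F.o1[cH:7][cH:9][cH:5][cH:4]1`

`Fc1cccc([C@:7]23O[C@H:4]([CH:5]=[CH:9]2)[C:1](C(F)(F)F)=[C:6]3C(F)(F)F)c1>>Fc1cccc(-[c:7]2o[cH:4][cH:5][cH:9]2)c1.FC(F)(F)[C:1]#[C:6]C(F)(F)F`

One class holds both reactions shown: taken from left to right as drawn, either one is a retro-Diels-Alder loss of an alkyne from a 7-oxanorbornadiene to a furan.

Same in both: one bicyclic molecule stands on the left-hand side, and two molecules stand on the right-hand side. The left-hand molecule has a six-membered carbon ring bridged by one oxygen. That oxygen links C7 and C4, the two bridgehead carbons. C1 and C6 carry one trifluoromethyl group each and share a double bond, and C5 and C9 share the other double bond. On the right-hand side stand the alkyne, which holds C1 and C6 with their trifluoromethyl groups, and the furan, which holds C7, C9, C5, C4 and the oxygen.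

Now the bond changes, the same for both members. C7-C6 breaks and C4-C1 breaks. C1-C6 rises to a triple bond. In the furan, C7-C9 rises to a double bond, C5-C4 rises to a double bond, and C9-C5 drops to a single bond.

The one change between the members is the group on C7: a hydrogen in the hydrogen member, a 3-fluorophenyl ring in the 3-fluorophenyl member. On the left-hand side, the group stands directly on C7, a bridgehead carbon and one of the atoms whose bonds change. On the right-hand side, it stands on C7 of the furan, next to the ring oxygen. The alkyne does not carry it.

The structures of reactants and products were optimised once, in the gas phase, and both media use them; one definition serves both members: right-hand side less left-hand side, taken between the separate, relaxed molecules of the two sides; two reaction energies within 1.0 kcal/mol of each other are too close to call; otherwise the more negative one is named as the lower; the reaction energies compared are electronic ones, from the single level B3LYP-D3(BJ)/def2-SVP.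

The hydrogen member's reaction energy in the gas phase amounts to 23.4 kcal/mol, the 3-fluorophenyl member's to 19.9 kcal/mol; the two differ by 3.5 kcal/mol, with the 3-fluorophenyl member the lower.

The reaction energies in a conductor-like polarizable continuum model of toluene are 24.1 kcal/mol (the hydrogen member) and 20.3 kcal/mol (the 3-fluorophenyl member), so that the 3-fluorophenyl member lies 3.8 kcal/mol lower.

Run the 3-fluorophenyl member's reaction forwards and the hydrogen member's backwards, on paper: the energy of that exchange is the 3-fluorophenyl member's reaction energy less the hydrogen member's.

From the gas phase to the conductor-like model of toluene, +0.7 kcal/mol is the shift of the hydrogen member's reaction energy and +0.4 kcal/mol that of the 3-fluorophenyl member's; the difference between the two changes by 0.3 kcal/mol, from -3.5 kcal/mol to -3.8 kcal/mol.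

The count for this class covers 202 pairs built from 157 reactions: 0.2 kcal/mol is the median size of a difference's change, 0.6 kcal/mol that of a reaction energy's shift; in eight pairs out of ten the change is 0.4 kcal/mol or less; of 108 pairs with a lower member in the gas phase, that member is still the lower in the conductor-like model of toluene in 101, the other one in none, and the call is too close in 7; this pair is part of that count.

Looking ahead to the next pair of this class, the difference in the gas phase is kept as the estimate in the conductor-like model of toluene, with 0.4 kcal/mol either way covering eight cases out of ten; of the 108 ranked pairs the ranking survives in 101; for a single reaction energy the median shift is 0.6 kcal/mol, two times the difference's 0.2 kcal/mol or more; what is measured is the change of medium, not the error of the continuum model.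

Carried over unchanged, this pair's difference would be off by 0.3 kcal/mol, within the 0.4 kcal/mol allowed; the 3-fluorophenyl member stays the lower member, in the gas phase and in the conductor-like model of toluene.

How often such an estimate holds was counted on some computed cases of the class; for further cases it may hold less often.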